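At the reactant end of the path I have two partners in front of me, the azide `COCN=[N+]=[N-]` and the alkyne `C#CCOC`. Each carries a methoxymethyl group. Written out with labels on the reacting atoms, the step is `COC[N:1]=[N+:3]=[N-:9].COC[C:5]#[CH:7]>>COC[n:1]1[n:3][n:9][c:5](COC)[cH:7]1`.

The step drawn here, read from left to right, is a 1,3-dipolar cycloaddition of an azide to an alkyne.

Start with the azide. Its three nitrogens form a chain, N1, N3, N9, with N1 bonded to the methoxymethyl group. N3 in the middle has the formal plus charge, and N9 at the outer end has the formal minus charge. Now the alkyne. C5 carries the methoxymethyl group, C7 carries the hydrogen, and a triple bond joins the two. The product `COC[c:5]1[cH:7][n:1](COC)[n:3][n:9]1` has a five-membered ring of three nitrogens and two carbons, with a methoxymethyl group on a ring nitrogen and another on a ring carbon. Reading the labels across the arrow, N1 is now bonded to C7 and N9 to C5. Those are the two new bonds: N1-C7 forms and N9-C5 forms. Each joins an end of the azide chain to an end of the alkyne. Nothing leaves: every atom of the two partners is still there in the product.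

What I want to know is how high the climb is, where its top sits on the path, and how the two new bonds share out their change. A word on the numbers before I use them. Here, energies are given in electronic energy at B3LYP-D3(BJ)/def2-SVP in the gas phase and a barrier is counted from the complex of the two partners, unless something else is named. For the bonds, the bond orders are of Wiberg's kind, in the IAO basis.

The pairs to watch are N1 with C7 and N9 with C5. 25% of the way along the stretch of the path in which the bonds change, the electronic energy at B3LYP-D3(BJ)/def2-SVP in the gas phase lies 19.2 kcal/mol above the complex of the two partners; N1-C7 measures 2.23 Å (bond order 0.22), N9-C5 measures 2.28 Å (0.21).

Where does the transition state lie? The transition state comes at 31% of the stretch of the path in which the bonds change. The top of the climb is a barrier that comes to 19.5 kcal/mol above the complex of the two partners, in electronic energy at B3LYP-D3(BJ)/def2-SVP in the gas phase. Right beside it stands a barrier that comes to 22.5 kcal/mol above the complex of the two partners, in electronic energy at ωB97M-V/def2-TZVP//B3LYP-D3(BJ)/def2-SVP in the gas phase.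

At that top, how far have the two forming bonds come in bond order? At the transition state the two forming bonds stand, on average, at 22% of their change in bond order; under 40% counts as early and over 60% as late, so it is early; the per cent of the stretch measures something else, the place on the way. Which of the two, N1-C7 or N9-C5, has come further there? N1-C7 and N9-C5 are about equally far along at the transition state. And along the whole path, do these two bonds change together or one after the other? Along the path N1-C7 and N9-C5 change together. At which point is each of them half changed? N1-C7 is half changed at 55% of the stretch of the path in which the bonds change, and N9-C5 is half changed at 56% of that stretch. The path has a single stage.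

For the product side of the transition state I look at N1-C7 and N9-C5 once more. 97% of the way along the stretch of the path in which the bonds change, the electronic energy at B3LYP-D3(BJ)/def2-SVP in the gas phase lies 47.1 kcal/mol below the complex of the two partners; N1-C7 measures 1.44 Å (bond order 1.16), N9-C5 measures 1.42 Å (1.24). At 97% of that stretch the path is not yet at its end: the energy there lies 19.6 kcal/mol above the minimum at the product end of the path. The step has a -66.7 kcal/mol reaction energy between the minima at the two ends of the path, in electronic energy at B3LYP-D3(BJ)/def2-SVP in the gas phase.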